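Let us put the step on the board and sit with it for a while: `C[CH:8](N)[NH:4][CH:6](C)[CH:7](C)O>>C/[C:8](N)=[NH+:4]\[CH-:6]C.C[CH2:7]O`.

The forecaster thought of a fragmentation of one molecule. The forecaster pictured H8 crossing to C7 inside a cyclic array of H8, C8, N4, C6 and C7. The forecaster reasoned that H8 would have to be delivered across a pinched geometry.

Before we follow that thought any further, let us read what is drawn. On the left, C8 carries a methyl group, an amino group, H8 and N4. N4 has its own hydrogen and is joined to C6. C6 carries a methyl group and is joined to C7, and C7 carries a methyl group and a hydroxyl group. On the right we have two fragments. One holds C8, N4 and C6, with a double bond drawn between C8 and N4, a formal positive charge on N4 and a formal negative charge on C6. The other is a neutral alcohol that holds C7, now bearing the former H8. C7-H8 forms, C7-C6 breaks, C8-H8 breaks, and C8-N4 rises to a double bond.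

Back to the forecaster and that charged fragment. The forecaster judged this fragment to be badly off. The forecaster argued that an isolated molecule would have no surroundings to stabilise separated charges. The forecaster concluded that the step should be strongly uphill. The forecaster inferred that the transition state should resemble the products and be late. The forecaster argued that the costly product and the pinched array should both add to the barrier. H8 should already stand close to C7 and away from C8. The forming C7-H8 bond would be close to its final length, and the breaking C8-H8 bond would lie beyond bonding.

Now we turn to the calculation, and we begin with the height of the climb. We fix our convention here: energies are given in electronic energy at B3LYP-D3(BJ)/def2-SVP in the gas phase, unless something else is named, and a barrier is counted from the minimum at the reactant end of the path. The calculation gives a barrier of 88.6 kcal/mol in electronic energy above the minimum at the reactant end of the path at M06-2X/def2-TZVP//B3LYP-D3(BJ)/def2-SVP in the gas phase. A second method arrives at a barrier of 88.8 kcal/mol in electronic energy above the minimum at the reactant end of the path at ωB97M-V/def2-TZVP//B3LYP-D3(BJ)/def2-SVP in the gas phase. Our third entry on the board is a barrier of 76.6 kcal/mol in electronic energy above the minimum at the reactant end of the path at B3LYP-D3(BJ)/def2-SVP in the gas phase. The blind forecast of 72.0 kcal/mol for the barrier in electronic energy above the minimum at the reactant end of the path at B3LYP-D3(BJ)/def2-SVP in the gas phase lies 4.6 kcal/mol under the calculated value. Next to it we write a 36.1 kcal/mol reaction energy in electronic energy between the minima at the two ends of the path at B3LYP-D3(BJ)/def2-SVP in the gas phase.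

What moves at the top of the climb? The motion there has a single imaginary frequency of 1020i cm-1. C7-H8 makes up 56% of the stretching of the three forming and breaking bonds in the imaginary mode, and C8-H8 makes up 44% of the stretching of the three forming and breaking bonds in the imaginary mode. C7-C6 makes up 0% of the stretching of the three forming and breaking bonds in the imaginary mode.

Now the hydrogen, one contact at a time. The finished bond on the alcohol stands with C7-H8 at 1.11 Å at the product end of the path. The optimised structure has C7-H8 at 1.54 Å at the transition state. The forecast of 1.32 Å for C7-H8 is 0.22 Å shorter than the calculated value.

We go to the other side of H8. The starting bond has C8-H8 at 1.11 Å at the reactant end of the path. The computed structure then has C8-H8 at 1.29 Å at the transition state. The forecast of 1.48 Å for C8-H8 is 0.19 Å longer than the calculated value.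

That leaves the carbon frame. Here we have C7-C6 at 1.55 Å at the reactant end of the path, and then C7-C6 at 2.74 Å at the transition state.

Lengths alone will carry us only so far, and we want the electrons on the board as well. For what comes next, by bond order is meant the Wiberg bond order in the IAO basis, by charge the IAO charge. The three bonds in play show a bond order of 0.37 for C7-H8 at the transition state, a bond order of 0.56 for C8-H8 and a bond order of 0.30 for C7-C6. Beside them we note a bond order of 1.05 for C8-N4. The bond order of C7-C6 at the transition state, 0.30, is smaller than that of C8-H8, 0.56.

Two atoms on the route of the hydrogen deserve a look. The receiving atom is C7 with a charge of 0.10 e at the reactant end of the path, and then C7 with a charge of -0.09 e at the transition state. The travelling atom is H8 with a charge of 0.08 e at the reactant end of the path, and then H8 with a charge of 0.11 e at the transition state.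

How far has each bond come? C7-H8 has made 40% of its change in bond order, and C8-H8 has made 39% of its change in bond order. C7-C6 has made 69% of its change in bond order, and C7-C6 is further along than C8-H8 at the transition state. The three forming and breaking bonds have made 49% of their change in bond order on average at the transition state, and the calculation adds a synchronicity of 0.80 at the transition state. Along the path C7-H8 and C8-H8 change together, and along the path the bonds change in one stage.

One item remains on the board, the character of the saddle point as a whole. The blind forecast that the transition state would be late does not hold: this is a central transition state. B3LYP-D3(BJ)/def2-SVP puts this step's reaction energy too low: on the same geometries ωB97M-V/def2-TZVP gives +47.4 kcal/mol.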